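In `[H]/N=[C:1](/NC(C)=O)[N+:5]#[C-:9]>>[H]/N=[C:1](/NC(C)=O)[C:9]#[N:5]`, C1-C9 is the bond to make and C1-N5 the bond to break. The bonds that change in this step: a carbon-carbon bond forms and a carbon-nitrogen bond breaks; the members of its class, steps that start from one molecule, drawn from a public data set and recomputed here, share this pattern. Of a structure only the changing bonds, and which of them have an atom in common, decide on membership; 10 non-hydrogen atoms is the largest member's size.

What is the reactant? It is a single open-chain molecule built around C1, a carbon with three neighbours, all of them nitrogen. C1 carries a double bond to an imine nitrogen that bears one hydrogen, a single bond to an amide nitrogen that bears one hydrogen and an acetyl group, and a single bond to N5.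

What stands at the other two reacting atoms? N5 carries a formal positive charge and has C1 and C9 as its neighbours. C9 carries a formal negative charge and is bonded to N5 alone, through a triple bond. The pair N5 and C9 is an isocyano group.

What shape do the reacting atoms take on the way across? At the saddle point C1, N5 and C9 form a ring of three atoms.

What is new in the product? C1 now bears C9 through the new bond, and N5 is the terminal atom, bonded to C9 alone. The two formal charges are gone, and the group on C1 is a cyano group.

Counted from the minimum at the reactant end of the path: electronic energies, gas phase, geometries from B3LYP-D3(BJ)/def2-SVP throughout.

37.4 kcal/mol at B3LYP/def2-SVP, 37.7 kcal/mol at B3LYP-D3(BJ)/def2-SVP: this step's barrier moves by +0.3 kcal/mol between the two. The class's own record, 155 steps computed alike: a median move of +0.3 kcal/mol, eight of ten from -0.3 kcal/mol to +0.8 kcal/mol: this step lies inside that span. A small median move, +0.3 kcal/mol: the allowance is what to mind; for a next step of this class computed alike, add the class's median to its barrier at B3LYP/def2-SVP and allow 0.6 kcal/mol either way for the barrier at B3LYP-D3(BJ)/def2-SVP: it held in eight of ten or more of these steps. With nothing added this step's barriers at B3LYP/def2-SVP and at B3LYP-D3(BJ)/def2-SVP lie 0.3 kcal/mol apart; once the median is added the distance is 0.0 kcal/mol (the sum: 37.7 kcal/mol): within the allowance. This step is itself among the 155 steps counted.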